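The drawing `c12c(cc(cc2)N(C)C)n[c:5]([c:2]([cH:7]1)-[c:4]1[c:8]([F:10])ccc[n:1]1)[NH2:6]`, case A, opens at a dimethylamino group on a benzene ring. That ring is fused to a pyridine ring, whose ring nitrogen is bonded to C5, and C5 carries the amino nitrogen N6. The next ring atom, C2, holds a second pyridine ring through C4, and the bond C4-C2 is the axis. Next to the axis of case A, N1 is bare, C8 bears a fluorine, C7 bears a hydrogen and C5 bears an amino group.

The drawing `[nH]1cccc1C(c1[c:13]([n:17]([n:12]c1)-[c:16]1[cH:15]cc(c[c:18]1F)F)[NH2:11])=O`, case B, opens at a pyrrole ring whose ring carbon carries a carbonyl group. The carbonyl carbon leads to a pyrazole ring, where N12 is bonded to N17 and N17 to C13. From N17 a benzene ring hangs through C16, and it carries a further fluorine on the ring atom opposite C16. The bond N17-C16 is the axis. Of the four atoms beside the axis of case B, N12 is bare, C13 bears an amino group, C15 bears a hydrogen and C18 bears a fluorine.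

OrbMol v2 (a neural network potential) gave both geometries and energies. Start and end are drawn alike in each case, and both axes are single bonds between aromatic rings, with the same kinds of neighbour at each. In each the step is a biaryl-type turn through the plane. The neighbours are shared out differently: in case A the bare nitrogen and the fluorine sit on the unfused pyridine ring, with the amino group and the hydrogen on the fused system, while in case B the bare nitrogen and the amino group sit on the pyrazole ring, with the hydrogen and the fluorine on the benzene ring. The axis joins carbon to carbon in case A and nitrogen to carbon in case B. The molecules differ in more than the groups next to the axis.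

In the flat form of case A C8 lines up with C7, and N1 with C5. Going through the plane brings C13 of case B past C15 and N12 past C18. Counting starts at the first minimum, in gas-phase electronic energy. The turn meets a saddle point 2.5 kcal/mol above the start for case A and a barrier of 10.2 kcal/mol for case B. Each barrier comes from one starting conformer only.

At the top the twist about C4-C2 of case A comes to 0°; it is about 40° at the outset and about 40° at the finish. Where C8 of case A passes C7, F10···H7 closes to 2.01 Å at the top. Where N1 of case A passes C5, the nearest approach is N1···H6 at 1.91 Å. A turn about C5-N6 of case A comes with the motion. End minus start of case A is 0.1 kcal/mol, too little to call one the lower. The potential aims to copy ωB97M-V with def2-TZVPD.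

The angle between the two ring planes of case B is about 60° at the outset, 11° at the top and about 65° at the finish. Where C13 of case B passes C15, H11···H15 closes to 1.81 Å at the top. One saddle point was computed per molecule, and more may exist. The end of case B lies at 0.5 kcal/mol against the start, which counts as level. From case A to case B the barrier goes up by 7.7 kcal/mol.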